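In `CC(C)C[S@H+:7][SiH2-:3]>>CC(C)C[S:7][SiH3:3]` the reacting atoms are S7 and Si3, which are bonded to each other; S7 also carries H7 and an isobutyl group, and Si3 carries two hydrogens besides. As drawn, from left to right, this step is a shift of a hydrogen from sulfur to silicon in the Lewis adduct of a silylene with a single thiol molecule, the second half of the insertion into the S-H bond, computed in the gas phase. The reactant `CC(C)C[SH+:7][SiH2-:3]` is drawn with a formal positive charge on S7 and a formal negative charge on Si3, which leaves the adduct neutral overall. Each of these two atoms has three bonds and a lone pair as drawn, and S7 is drawn as a stereocentre. The isobutyl group joins S7 by its methylene carbon, and the next carbon bears two methyl groups. The step breaks one bond, S7-H7, and forms one, Si3-H7. In the product `CC(C)C[S:7][SiH3:3]`, the new bond gives Si3 three hydrogens, S7 now bears no hydrogen, and both atoms are free of formal charge. Harmonic frequencies, geometries and energies all come from B3LYP-D3(BJ)/def2-SVP; an ideal gas, 1 atm, 298.15 K; both barriers are heights above the reactant at its lowest located minimum; throughout this class one molecule passes through the saddle point. To reach a free energy of activation the electronic barrier is corrected for zero-point energy, for thermal enthalpy and, through minus the temperature times its change, for entropy. This step's barrier: 15.1 kcal/mol in electronic energy, 13.3 kcal/mol in free energy; the correction is -1.8 kcal/mol. 141 steps counted for the class: a median correction of -2.2 kcal/mol, four in five between -2.8 kcal/mol and -1.7 kcal/mol; this step's correction lies inside that range. Expect a further step's barrier in free energy to be its electronic barrier less 2.2 kcal/mol, with a margin of 0.6 kcal/mol, as in at least four of five counted steps of the class. Checked on this step itself: 12.9 kcal/mol from the rule, 13.3 kcal/mol from the calculation, a distance of 0.4 kcal/mol, inside the margin.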